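`C[C:7](C)=[C:2]=O.CC(C)OC[C:6]#[CH:8]>>CC(C)OC[C:6]1=[CH:8][C:2](=O)[C:7]1(C)C`

`C[C:7](C)=[C:2]=O.FC[C:6]#[CH:8]>>C[C:7]1(C)[C:2](=O)[CH:8]=[C:6]1CF`

The two reactions drawn here belong to one class: read from left to right, each is a [2+2] cycloaddition of a ketene with an alkyne to a cyclobutenone.

One swap separates the two: the isopropoxy member has an isopropoxy group where the fluoro member has a fluorine atom, on the methylene carbon of the alkyne partner. That methylene carbon is bonded to C6, so the changed group stands on a neighbour of a reacting atom and on no atom that gains a bond. The other partner is dimethylketene in both: C7 carries two methyl groups and is double-bonded to C2, and C2 is double-bonded to oxygen. The alkyne is terminal: C8 carries the hydrogen, C6 carries the methylene carbon, and a triple bond joins them. The isopropoxy member therefore starts from an isopropyl propargyl ether, the fluoro member from propargyl fluoride. In both reactions two bonds form, C7-C6 and C2-C8. C7-C2 drops to a single bond, C8-C6 drops to a double bond, and no bond breaks. Each product is a cyclobutenone, a four-membered ring holding a ketone and a carbon-carbon double bond. In it, C2 is the carbonyl carbon, C7 carries the two methyl groups, and C6 carries the methylene carbon with the changed group.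

For either member a barrier is the height above the separated molecules; a gap is called only where it is larger than 1.0 kcal/mol; the kind of energy and the medium stay the same throughout: electronic energy, in the gas phase; one set of geometries, from B3LYP-D3(BJ)/def2-SVP, serves both levels.

For the isopropoxy member the barrier at B3LYP/def2-SVP is 26.0 kcal/mol, for the fluoro member it is 26.0 kcal/mol, alike to the tenth and so too close to call.

The barriers at B3LYP-D3(BJ)/def2-SVP are 18.1 kcal/mol for the isopropoxy member and 20.2 kcal/mol for the fluoro member; the isopropoxy member's is the lower by 2.1 kcal/mol.

With the change of level the isopropoxy member's barrier moves by -7.9 kcal/mol and the fluoro member's by -5.8 kcal/mol; the gap between the two, counted as the fluoro member's barrier less the isopropoxy member's, changes from 0.0 kcal/mol to +2.1 kcal/mol, by 2.1 kcal/mol.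

With 60 pairs of 53 reactions of this class counted, the median size of a barrier's move is 5.8 kcal/mol, that of a gap's move 0.9 kcal/mol; 1.9 kcal/mol or less is the move of eight gaps in ten; of the 46 pairs whose gap is called at B3LYP/def2-SVP, the order at B3LYP-D3(BJ)/def2-SVP is the same in 44, the reverse in none and too close to call in 2; the count takes in this pair too.

Where a further pair of the class comes in, the gap at B3LYP/def2-SVP stands for the gap at B3LYP-D3(BJ)/def2-SVP, give or take 1.9 kcal/mol in eight cases of ten; against a gap's 0.9 kcal/mol, a barrier's own median move is 5.8 kcal/mol: twice as much or more; these numbers leave aside how near either level comes to the truth.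

For this pair the gap's move is 2.1 kcal/mol: beyond the 1.9 kcal/mol that covers eight cases of ten; at B3LYP/def2-SVP the two are too close to call; at B3LYP-D3(BJ)/def2-SVP the isopropoxy member has the lower barrier.

How often such an estimate holds was counted on some computed cases of the class; for further cases it may hold less often.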